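`COC(=O)[C:8]#[N+:1][S-:3].COC[C:9]1=[CH:4]CCC1`

How high is the barrier of this step, if one saddle point can be quoted as several different numbers?

Let us begin with the groups on the reacting atoms. One molecule carries an ester group on C8. That carbon is triple-bonded to N1, which bears the positive formal charge, and the sulfur S3 on N1 bears the negative one. The other molecule is a five-membered ring whose C4-C9 double bond has a methoxymethyl group on C9 and a hydrogen on C4. The step as drawn is `COC(=O)[C:8]#[N+:1][S-:3].COC[C:9]1=[CH:4]CCC1>>COC[C@@:9]12CCC[C@@H:4]1[C:8](C(=O)OC)=[N:1][S:3]2`.

As drawn, from left to right, this step is a 1,3-dipolar cycloaddition of a nitrile sulfide to an alkene.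

Two bonds form, C8-C4 and S3-C9, while C4-C9 drops to a single bond and C8-N1 drops from a triple to a double bond. The product is a bicycle of two fused five-membered rings.

Before any calculation, the forecaster reasoned that this linear dipole was unstable and would gain a great deal from the new ring. One would expect the trisubstituted alkene to add slightly to the cost of the step, compared with a simple terminal alkene. The forecaster expected the two new single bonds to release a large amount of energy. Electronic energies without thermal corrections should make that release larger still.

To put a value on the climb, barriers are counted from the separated molecules; unless something else is named they are given in electronic energy, in the gas phase, at ωB97M-V/def2-TZVP//B3LYP-D3(BJ)/def2-SVP. The calculation arrives at a barrier in electronic energy above the separated molecules at ωB97M-V/def2-TZVP//B3LYP-D3(BJ)/def2-SVP in the gas phase that comes to 6.2 kcal/mol. The blind forecast of 12.0 kcal/mol for the barrier in electronic energy above the separated molecules at ωB97M-V/def2-TZVP//B3LYP-D3(BJ)/def2-SVP in the gas phase lies 5.8 kcal/mol over the calculated value.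

That is only the first way of quoting the saddle point. Zero-point energy is the vibrational energy that a molecule keeps even at absolute zero. With this term included, the step has a barrier in electronic energy with zero-point energy above the separated molecules at ωB97M-V/def2-TZVP//B3LYP-D3(BJ)/def2-SVP in the gas phase that comes to 7.1 kcal/mol. Enthalpy is the next kind, and here we find a barrier in enthalpy above the separated molecules at ωB97M-V/def2-TZVP//B3LYP-D3(BJ)/def2-SVP in the gas phase that comes to 6.8 kcal/mol. Moving on to free energy, the same saddle point has a barrier in free energy (harmonic, 1 atm) above the separated molecules at ωB97M-V/def2-TZVP//B3LYP-D3(BJ)/def2-SVP in the gas phase that comes to 20.3 kcal/mol. The treatment of low modes is a further choice, and it brings a barrier in free energy (low modes after Grimme, 1 atm) above the separated molecules at ωB97M-V/def2-TZVP//B3LYP-D3(BJ)/def2-SVP in the gas phase that comes to 21.1 kcal/mol. The standard state comes next, with a barrier in free energy (harmonic, 1 M) above the separated molecules at ωB97M-V/def2-TZVP//B3LYP-D3(BJ)/def2-SVP in the gas phase that comes to 18.4 kcal/mol. Making both choices at once leaves a barrier in free energy (low modes after Grimme, 1 M) above the separated molecules at ωB97M-V/def2-TZVP//B3LYP-D3(BJ)/def2-SVP in the gas phase that comes to 19.2 kcal/mol.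

Where does the step lead? The path ends with a -52.5 kcal/mol reaction energy in electronic energy between the minima at the two ends of the path at ωB97M-V/def2-TZVP//B3LYP-D3(BJ)/def2-SVP in the gas phase. It also has a -42.2 kcal/mol reaction energy in electronic energy between the minima at the two ends of the path at B3LYP-D3(BJ)/def2-SVP in the gas phase. The step carries a -61.8 kcal/mol reaction energy in electronic energy between the separate, relaxed molecules of the two sides at ωB97M-V/def2-TZVP//B3LYP-D3(BJ)/def2-SVP in the gas phase. The blind forecast of -45.0 kcal/mol for the reaction energy in electronic energy between the separate, relaxed molecules of the two sides at ωB97M-V/def2-TZVP//B3LYP-D3(BJ)/def2-SVP in the gas phase lies 16.8 kcal/mol over the calculated value.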